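`C[O:1][C:5]Cl.CC(C)(C)[SiH:6](C)C`

Start with what the drawing shows, and take the rest on trust from nobody. C5 is a carbon with two neighbours: O1, which carries a methyl group, and a chlorine atom. Si6 carries two methyl groups, a tert-butyl group and H6, and H6 is the one hydrogen on that silicon. On the left the two molecules share no bond. The reaction as drawn is `C[O:1][C:5]Cl.CC(C)(C)[SiH:6](C)C>>CC(C)(C)[Si:6](C)(C)[C@@H:5](Cl)[O:1]C`. As drawn, from left to right, this step is an insertion of a singlet carbene into the Si-H bond of a hydrosilane. Compare the two sides atom by atom. On the right C5 holds four neighbours: O1, the chlorine, Si6 and the former H6. Si6 keeps its two methyl groups and its tert-butyl group. So two bonds form, C5-Si6 and C5-H6, and one breaks, Si6-H6. Both new bonds end on the same carbon, C5. The atom to keep an eye on is H6. On the left it is bonded to Si6, and on the right to C5.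

Distances and energies lie outside a drawing and have to come from the calculation. Here the level is B3LYP-D3(BJ)/def2-SVP in the gas phase, energies are told in electronic energy and a barrier is measured from the complex of the two partners, save where something else is named. By bond order is meant the Wiberg bond order in the IAO basis. Along the path the bonds change in one stage.

Watch C5-Si6, C5-H6 and Si6-H6: once 1% of the stretch of the path in which the bonds change lies behind, the electronic energy at B3LYP-D3(BJ)/def2-SVP in the gas phase has come to 3.7 kcal/mol above the complex of the two partners; C5-Si6 measures 2.92 Å (bond order 0.06), C5-H6 measures 2.30 Å (0.04), Si6-H6 measures 1.49 Å (0.87).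

A sceptic wants the summit too. Where does the transition state lie? The transition state lies at 67% of the stretch of the path in which the bonds change. What do the same three pairs of atoms show there? Once 67% of the stretch of the path in which the bonds change lies behind, the electronic energy at B3LYP-D3(BJ)/def2-SVP in the gas phase has come to 10.4 kcal/mol above the complex of the two partners; C5-Si6 measures 2.19 Å (bond order 0.42), C5-H6 measures 1.76 Å (0.31), Si6-H6 measures 1.57 Å (0.58). How far have the bond changes come at that point? Judged by how far the bond changes have come at the transition state, 40% on average (under 40% early, over 60% late), the transition state is central; the per cent of the stretch says where it lies on the way, which is another measure. How high is the barrier at the two levels of theory in hand? The calculation gives a barrier of 10.4 kcal/mol above the complex of the two partners, in electronic energy at B3LYP-D3(BJ)/def2-SVP in the gas phase. Beside it stands a barrier of 11.2 kcal/mol above the complex of the two partners, in electronic energy at ωB97M-V/def2-TZVP//B3LYP-D3(BJ)/def2-SVP in the gas phase.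

Which bond orders do C5-Si6, C5-H6 and Si6-H6 reach further along? Once 99% of the stretch of the path in which the bonds change lies behind, the electronic energy at B3LYP-D3(BJ)/def2-SVP in the gas phase has come to 16.8 kcal/mol below the complex of the two partners; C5-Si6 measures 1.99 Å (bond order 0.75), C5-H6 measures 1.14 Å (0.89), Si6-H6 measures 2.10 Å (0.05). Even so, from the point at 99% of that stretch the energy has 44.2 kcal/mol yet to fall to the minimum at the product end of the path. For the step as a whole the calculation finds a -61.0 kcal/mol reaction energy between the minima at the two ends of the path, in electronic energy at B3LYP-D3(BJ)/def2-SVP in the gas phase.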